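Trust nothing that is not drawn: `N#Cc1ccc([C@H:1]2[CH2:2][C:7](C(F)(F)F)=[N:5]2)cc1>>N#Cc1ccc(/[CH:1]=[N:5]/[C:7](C(F)(F)F)=[CH2:2])cc1`. The reactant is built around a four-membered ring with one nitrogen in it. Walk round that ring: C1, C2, C7, N5, and back to C1. C1 carries one hydrogen and a benzene ring with a cyano group in the para position. C2 is a bare methylene group, with no substituent of its own. C7 carries the trifluoromethyl group and is doubly bonded to N5, and N5 has no substituent beyond its two ring neighbours. C1 and C7 are the two ring atoms that carry groups, joined through C2 on one side and through N5 on the other.

On the right of the arrow the ring is gone. C1 still holds its hydrogen and its aryl group, C7 still holds the trifluoromethyl group, and C2 has become a methylene end. The atoms of the right side run in a chain: C1, N5, C7, C2. Nothing is drawn as added or lost, and the two sides are isomers. One bond is drawn to break, C1-C2. The drawing also asks for changes in the bonds that remain: C2-C7 rises to a double bond, N5-C1 rises to a double bond, and C7-N5 drops to a single bond. The step drawn here, read from left to right, is a four-electron ring opening of a 1-azetine.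

Two conventions come before any figure. Energies are given in electronic energy at B3LYP-D3(BJ)/def2-SVP in the gas phase, unless something else is named, and a barrier is counted from the minimum at the reactant end of the path. Bond orders are Wiberg bond orders in the IAO basis.

The bond to watch is C1-C2, the one the drawing says must go. What length and bond order does it have on the climb? 24% into the stretch of the path in which the bonds change, the electronic energy at B3LYP-D3(BJ)/def2-SVP in the gas phase stands at 22.9 kcal/mol above the minimum at the reactant end of the path; C2-C1 is 1.96 Å long (bond order 0.75).

Where does the transition state lie? The transition state comes at 39% of the stretch of the path in which the bonds change. How high does it stand? The climb comes out as a barrier in electronic energy above the minimum at the reactant end of the path at B3LYP-D3(BJ)/def2-SVP in the gas phase that comes to 26.5 kcal/mol. Set beside it is a barrier in electronic energy above the minimum at the reactant end of the path at ωB97M-V/def2-TZVP//B3LYP-D3(BJ)/def2-SVP in the gas phase that comes to 30.8 kcal/mol. How far has the bond change come at that saddle point? Judged by how far the bond change has come at the transition state, 44% (under 40% early, over 60% late), the transition state is central; the per cent of the stretch says where it lies on the way, which is another measure. At what point of the stretch does C1-C2 pass the midpoint of its change? C2-C1 reaches half of its change at 43% of the stretch of the path in which the bonds change. Along the path the bonds change in one stage.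

What remains of C1-C2 on the descent? 95% into the stretch of the path in which the bonds change, the electronic energy at B3LYP-D3(BJ)/def2-SVP in the gas phase stands at 6.1 kcal/mol above the minimum at the reactant end of the path; C2-C1 is 2.53 Å long (bond order 0.12). The point at 95% of that stretch is not the path's end: its energy stands 19.8 kcal/mol above the minimum at the product end of the path. The step has a -13.7 kcal/mol reaction energy in electronic energy between the minima at the two ends of the path at B3LYP-D3(BJ)/def2-SVP in the gas phase.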